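How high is the barrier of this step, when one saddle point can be quoted as several different numbers?

Take the drawing, `[N-:7]=[N+:1]=[O:8].N#Cc1cccc([C:2]#[CH:4])c1>>N#Cc1cccc(-[c:2]2[n:7][n:1][o:8][cH:4]2)c1`, and name the bonds: O8-C4 and N7-C2 have to be made. Nothing has to be cut outright. O8-N1, N1-N7 and C4-C2 stay in the product as links of a ring of five atoms. The benzene ring with its cyano group stays attached at C2.

As drawn, from left to right, this step is a 1,3-dipolar cycloaddition of nitrous oxide to an alkyne.

Now to your question, which really comes in parts. How high does the path climb from the two separate molecules to the saddle point? What becomes of that figure when the kind of energy changes, when the method changes, and when the medium changes?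

We need a fixed starting convention. What follows is electronic energy at ωB97M-V/def2-TZVP on geometries from B3LYP-D3(BJ)/def2-SVP in the gas phase, with each barrier counted from the separated molecules, wherever nothing else is named. On that footing the calculation gives a 29.9 kcal/mol barrier in electronic energy above the separated molecules at ωB97M-V/def2-TZVP//B3LYP-D3(BJ)/def2-SVP in the gas phase.

Keep the same saddle point and change only the kind of energy. Zero-point energy comes in with a 30.6 kcal/mol barrier in electronic energy with zero-point energy above the separated molecules at ωB97M-V/def2-TZVP//B3LYP-D3(BJ)/def2-SVP in the gas phase. Enthalpy is the next kind, and it brings a 30.0 kcal/mol barrier in enthalpy above the separated molecules at ωB97M-V/def2-TZVP//B3LYP-D3(BJ)/def2-SVP in the gas phase. Free energy comes next, with a 40.6 kcal/mol barrier in free energy (harmonic, 1 atm) above the separated molecules at ωB97M-V/def2-TZVP//B3LYP-D3(BJ)/def2-SVP in the gas phase. A separate treatment of the low modes brings a 41.5 kcal/mol barrier in free energy (low modes after Grimme, 1 atm) above the separated molecules at ωB97M-V/def2-TZVP//B3LYP-D3(BJ)/def2-SVP in the gas phase.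

One switch remains. The standard state of a free energy for dissolved molecules is the fixed reference concentration at which each species is counted. The harmonic treatment on the molar reference gives a 38.7 kcal/mol barrier in free energy (harmonic, 1 M) above the separated molecules at ωB97M-V/def2-TZVP//B3LYP-D3(BJ)/def2-SVP in the gas phase. The low-mode treatment on that reference gives a 39.6 kcal/mol barrier in free energy (low modes after Grimme, 1 M) above the separated molecules at ωB97M-V/def2-TZVP//B3LYP-D3(BJ)/def2-SVP in the gas phase.

Now return to electronic energy, leave the geometries alone, and change the method instead: the barrier in electronic energy above the separated molecules in the gas phase, always with the saddle point and the minima on both sides as optimised at B3LYP-D3(BJ)/def2-SVP, comes to 24.6 kcal/mol at B3LYP-D3(BJ)/def2-SVP, 22.8 kcal/mol at B3LYP-D3(BJ)/6-31G(d), 27.6 kcal/mol at PBE0-D3(BJ)/def2-TZVP, 30.6 kcal/mol at ωB97X-D/6-311+G(d,p) and 29.9 kcal/mol at ωB97M-V/def2-TZVP. Each of these can also be set against the method that produced the geometries. First, in electronic energy in the gas phase, the change from B3LYP-D3(BJ)/def2-SVP to B3LYP-D3(BJ)/6-31G(d)//B3LYP-D3(BJ)/def2-SVP lowers the barrier, counted from the separated molecules, by 1.8 kcal/mol. Then in electronic energy in the gas phase, the change from B3LYP-D3(BJ)/def2-SVP to PBE0-D3(BJ)/def2-TZVP//B3LYP-D3(BJ)/def2-SVP raises the barrier, counted from the separated molecules, by 3.0 kcal/mol. And in electronic energy in the gas phase, the change from B3LYP-D3(BJ)/def2-SVP to ωB97X-D/6-311+G(d,p)//B3LYP-D3(BJ)/def2-SVP raises the barrier, counted from the separated molecules, by 6.0 kcal/mol.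

The medium is the final thing to change, and each case starts again from the gas phase. The barrier, counted from the separated molecules, rises by 1.7 kcal/mol on the way from the gas phase into a conductor-like polarizable continuum model of acetonitrile, at B3LYP-D3(BJ)/def2-SVP, in electronic energy. The barrier, counted from the separated molecules, moves by 0.6 kcal/mol on the way from the gas phase into the SMD (solvation model based on density) continuum model of acetonitrile, at B3LYP-D3(BJ)/def2-SVP, in electronic energy: the two values count as about the same. The barrier, counted from the separated molecules, moves by 0.1 kcal/mol on the way from the gas phase into the SMD (solvation model based on density) continuum model of toluene, at B3LYP-D3(BJ)/def2-SVP, in electronic energy: the two values count as about the same.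

And where does the step lead, once the ring is closed? The path ends with a -42.2 kcal/mol reaction energy in electronic energy between the minima at the two ends of the path at ωB97M-V/def2-TZVP//B3LYP-D3(BJ)/def2-SVP in the gas phase. The step also shows a -40.3 kcal/mol reaction energy in electronic energy between the minima at the two ends of the path at B3LYP-D3(BJ)/def2-SVP in the gas phase.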